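Question: for the ring closure of `C/[CH:8]=[C:5](\C)[N:4]=[N+:9]=[N-:2]` to `C[CH:8]1[N:2]=[N:9][N:4]=[C:5]1C`, how high is the barrier, and how does that number move when the level of theory is changed?

One bond has to be made: C8-N2 forms, joining the terminal nitrogen of the azide group to the alkene carbon that carries a hydrogen and a methyl group. No bond is broken outright. As drawn, C8-C5 and N4-N9 drop to single bonds and C5-N4 rises to a double bond. N2, N9 and N4 stay linked in a chain, and the formal charges on N9 and N2 of the reactant are gone in the product. At the saddle point the reacting atoms C8, C5, N4, N9 and N2 form a ring of five atoms. The whole change reads `C/[CH:8]=[C:5](\C)[N:4]=[N+:9]=[N-:2]>>C[CH:8]1[N:2]=[N:9][N:4]=[C:5]1C`.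

The saddle point and the minima on both sides were optimised at B3LYP-D3(BJ)/def2-SVP, and every other level enters as a single point on those geometries. Before any energy is quoted the convention has to be fixed: barriers are counted from the minimum at the reactant end of the path; unless something else is named they are given in electronic energy, in the gas phase, at B3LYP-D3(BJ)/def2-SVP.

How high is the climb at the level of the geometries? The calculation gives a 33.5 kcal/mol barrier in electronic energy above the minimum at the reactant end of the path at B3LYP-D3(BJ)/def2-SVP in the gas phase. The same level gives a reaction energy in electronic energy between the minima at the two ends of the path at B3LYP-D3(BJ)/def2-SVP in the gas phase that comes to -2.9 kcal/mol.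

What is left when the dispersion term is taken away? The calculation then gives a 34.4 kcal/mol barrier in electronic energy above the minimum at the reactant end of the path at B3LYP/def2-SVP//B3LYP-D3(BJ)/def2-SVP in the gas phase. Stated as a shift, at B3LYP-D3(BJ)/def2-SVP, in electronic energy, the D3(BJ) dispersion term moves the barrier, counted from the minimum at the reactant end of the path, by 0.9 kcal/mol, which counts as about the same. For the two ends of the path the calculation gives a reaction energy in electronic energy between the minima at the two ends of the path at B3LYP/def2-SVP//B3LYP-D3(BJ)/def2-SVP in the gas phase that comes to -2.0 kcal/mol.

What does the third level give? Here the calculation gives a 32.0 kcal/mol barrier in electronic energy above the minimum at the reactant end of the path at ωB97M-V/def2-TZVP//B3LYP-D3(BJ)/def2-SVP in the gas phase. Against the level of the geometries, in electronic energy in the gas phase, the change from B3LYP-D3(BJ)/def2-SVP to ωB97M-V/def2-TZVP//B3LYP-D3(BJ)/def2-SVP lowers the barrier, counted from the minimum at the reactant end of the path, by 1.4 kcal/mol. For the two ends of the path the calculation gives a reaction energy in electronic energy between the minima at the two ends of the path at ωB97M-V/def2-TZVP//B3LYP-D3(BJ)/def2-SVP in the gas phase that comes to -13.3 kcal/mol.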